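I start from the drawing of `C[C:9]1(C)[NH:7][C:2](O)(O)[CH2:5]1`. It is a ring of four atoms: C9, N7, C2 and C5. C9 carries two methyl groups. C2 carries two hydroxyl groups. N7 bears one hydrogen and sits between C9 and C2. C5 is a methylene group and joins C2 to C9 on the other side.

Now the products, `O[C:2](O)=[CH2:5]` and `C[C:9](C)=[NH:7]`. C2 and C5 stay in one fragment, with both hydroxyl groups. C9 and N7 stay in the other, with both methyl groups. So the ring is split across. C9-C5 breaks. C2-N7 breaks. C2-C5 rises to a double bond. C9-N7 rises to a double bond. Two bonds break and none forms. At the saddle point the reacting atoms form a ring of four atoms.

I need a convention for energies, and I fix it now: barriers are counted from the minimum at the reactant end of the path; unless something else is named they are given in electronic energy, in the gas phase, at B3LYP-D3(BJ)/def2-SVP. The saddle point and the minima on both sides were optimised at B3LYP-D3(BJ)/def2-SVP. The other two levels are single points on those structures.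

What is open? How high is the barrier for this splitting? What does a change of level do to it?

I take the shifts in turn, starting with the level whose name stands closest to the geometry's own. Going from B3LYP-D3(BJ)/def2-SVP to B3LYP/def2-SVP//B3LYP-D3(BJ)/def2-SVP, in electronic energy in the gas phase, moves the barrier, counted from the minimum at the reactant end of the path, by 0.9 kcal/mol, which counts as about the same. Then the remaining level: going from B3LYP-D3(BJ)/def2-SVP to ωB97M-V/def2-TZVP//B3LYP-D3(BJ)/def2-SVP, in electronic energy in the gas phase, raises the barrier, counted from the minimum at the reactant end of the path, by 3.2 kcal/mol.

Now the barriers themselves, in the same order of levels. The geometry's own level yields a barrier of 65.3 kcal/mol in electronic energy above the minimum at the reactant end of the path at B3LYP-D3(BJ)/def2-SVP in the gas phase. Next I note a barrier of 66.2 kcal/mol in electronic energy above the minimum at the reactant end of the path at B3LYP/def2-SVP//B3LYP-D3(BJ)/def2-SVP in the gas phase. The remaining single points come out as a barrier of 68.5 kcal/mol in electronic energy above the minimum at the reactant end of the path at ωB97M-V/def2-TZVP//B3LYP-D3(BJ)/def2-SVP in the gas phase.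

What about the two ends of the path? For the fragments against the ring, the calculation finds a reaction energy in electronic energy between the minima at the two ends of the path at B3LYP-D3(BJ)/def2-SVP in the gas phase that comes to 4.2 kcal/mol. Beside it stands a reaction energy in electronic energy between the minima at the two ends of the path at B3LYP/def2-SVP//B3LYP-D3(BJ)/def2-SVP in the gas phase that comes to 0.9 kcal/mol. I close the list with a reaction energy in electronic energy between the minima at the two ends of the path at ωB97M-V/def2-TZVP//B3LYP-D3(BJ)/def2-SVP in the gas phase that comes to 9.3 kcal/mol.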